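`CC(=O)[CH:3]=[N+:6]=[N-:2].CO[C:5](C)=[CH2:4]`

On C3 of the diazo ketone `CC(=O)[CH:3]=[N+:6]=[N-:2]` sit a hydrogen and an acetyl group, whose carbonyl carbon is bonded directly to C3. The remaining neighbour of C3 is N6, which carries the formal positive charge and is joined to the terminal atom N2, which carries the formal negative charge. The partner is the alkene `CO[C:5](C)=[CH2:4]`, and its two alkene carbons differ. C4 is an unsubstituted methylene end with two hydrogens. C5 carries a methoxy group, bonded through its oxygen, and a methyl group, and it bears no hydrogen. The reacting atoms are C3, N6 and N2 of the ketone and C4 and C5 of the alkene, and the reaction as drawn is `CC(=O)[CH:3]=[N+:6]=[N-:2].CO[C:5](C)=[CH2:4]>>CO[C@:5]1(C)[N:2]=[N:6][C@H:3](C(C)=O)[CH2:4]1`. Two bonds form between the molecules: C3-C4 forms, joining the acetyl-bearing carbon to the methylene end, and N2-C5 forms, joining the terminal nitrogen to the carbon with the methoxy and methyl groups. C3-N6 drops to a single bond, and C4-C5 drops to a single bond. The acetyl carbonyl and the methoxy oxygen take no part in the bond changes as drawn. The product, `CO[C@@:5]1(C)[CH2:4][C@@H:3](C(C)=O)[N:6]=[N:2]1`, contains every atom of the two reactants and has a five-membered ring, which runs C3, N6, N2, C5, C4 and closes back to C3. N2 and N6 are doubly bonded in this ring, and neither carries a formal charge. The acetyl group stays on C3, which keeps its hydrogen and now lies between N6 and C4. The methoxy and methyl groups both stay on C5, which lies between N2 and C4. C4 is the ring methylene and keeps its two hydrogens. C3 and C5 are stereocentres, each drawn with a defined configuration.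

For this reaction's class there is a card, counted over 55 reactions that we computed ourselves; as drawn, each is a 1,3-dipolar cycloaddition of a diazo compound to an alkene, and each has a path that joins its two ends; all of them are computed here along the path that bonds the substituted carbon of the alkene to the nitrogen end of the dipole, pair a diazo compound with a 1,1-disubstituted alkene, and vary in the group on the diazo carbon and in the second group on the carbon that bears a methyl group. At ωB97M-V/def2-TZVP//B3LYP-D3(BJ)/def2-SVP in the gas phase, all energies are electronic; a barrier counts from the separated molecules. On the card the middle eight tenths of the barriers run from 11.4 kcal/mol to 22.4 kcal/mol, around a median of 16.9 kcal/mol. The card's test on itself: each member is left out in turn and given the median of the others; the mean absolute error is 3.8 kcal/mol, and 31% of the estimates lie within two kcal/mol. Made without this reaction, the estimate is 16.7 kcal/mol. Computed for this reaction itself, the barrier is 24.7 kcal/mol. Against the card's middle eight tenths this barrier lies over the span's upper end. At 8.0 kcal/mol too low, the estimate's miss is larger than the card's mean error of 3.8 kcal/mol. At the saddle point, C3-C4 measures 2.11 Å to 2.24 Å in eight of ten of the card's reactions, 2.20 Å by the card's estimate and 2.19 Å in the calculation; N2-C5 measures 2.21 Å to 2.47 Å in eight of ten of the card's reactions, 2.33 Å by the card's estimate and 2.28 Å in the calculation. As judged by how far its bonds have changed, the saddle point is early.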